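`c1c(F)c(/C=C2/C(=O)/C([CH2:5][N:4]([C:1]([CH2:2][CH2:7]C(=O)O)=[O:6])[CH2:3]2)=C/c2ccccc2F)ccc1`

Look first at what flanks C1-N4: on the carbon side sit O6 and the methylene C2, which leads through C7 to the acid, and on the nitrogen side sit the ring methylenes C3 and C5, each attached to a ring carbon that carries an alkene arm ending in a fluorophenyl ring. You asked what it costs to turn that bond, in this molecule: `c1c(F)c(/C=C2/C(=O)/C([CH2:5][N:4]([C:1]([CH2:2][CH2:7]C(=O)O)=[O:6])[CH2:3]2)=C/c2ccccc2F)ccc1`. No bond forms or breaks: this is a rotation around the carbon-nitrogen bond in a tertiary amide. The answer comes from a single calculation. Both geometries and energies were obtained with OrbMol v2, a neural network potential. A forecast came first, made from the drawing alone.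

The forecaster saw the axis joining carbonyl carbon C1 to ring nitrogen N4 and took the barrier to be mainly the price of losing the nitrogen's lone-pair donation into the carbonyl once the amide plane stood perpendicular. An ordinary dialkyl amide in the gas phase served as the yardstick. The enone arms beside C3 and C5 looked electron-poor, which made the nitrogen a slightly weaker donor and trimmed that price a little. Crowding in the start offered little further relief, as C2 was only a methylene and the ring flanks were unbranched. The acid chain might fold its hydroxyl onto O6 in a hydrogen bond, which favoured the planar amide and could add a little back. The ring was symmetric, with C3 and C5 equivalent, and the turn seemed to swap almost identical surroundings, leaving start and end almost level, the end a touch above the start. At the saddle the forecaster pictured the nitrogen pyramidalizing and the partial double bond going, which stretched C1-N4.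

The potential was trained to match ωB97M-V in def2-TZVPD. Energies come first, geometry after. The scale is gas-phase electronic energy, from the first minimum. The turn costs a 14.6 kcal/mol barrier. The barrier comes from a single initial conformer. The guess for the barrier, 15.0 kcal/mol, was 0.4 kcal/mol too high. Counted from the start, the final form is 2.1 kcal/mol lower. The second minimum faces a barrier of 16.7 kcal/mol for the way back. On the end minus the start the forecaster offered 0.3 kcal/mol, which is 2.4 kcal/mol too high.

Now follow the path through the atoms. The side of O6 is held by C5 in the first minimum and by C3 in the second minimum. In the first minimum the dihedral angle O6-C1-N4-C3 is about 165°, at the saddle point 71°, in the second minimum about 0°. The torsion O6-C1-N4-C5 moves from about 10° in the first minimum to -55° at the saddle point and to about -160° in the second minimum. At the transition state C1-N4 measures 1.44 Å; it is 1.37 Å in the first minimum and 1.36 Å in the second minimum. The forecast of 1.45 Å for the axis at the transition state lay 0.01 Å too long. The angle sum at N4 goes from 356° in the first minimum to about 335° at the saddle point and to 357° in the second minimum. C1-O6 goes from 1.22 Å through 1.20 Å in the transition state to 1.22 Å. C2-C1 turns as well on the way. At the transition state the torsion angle C7-C2-C1-O6 comes to 24°; it is about 10° in the first minimum and about 55° in the second minimum. At the transition state C5 and C3 straddle the carbonyl plane and lean toward O6. Only one of the two ways over the top was followed.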